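On seeing the structures, the forecaster thought first of which atoms would meet. The step as drawn is `CO[c:7]1[cH:6][cH:9]c(=O)o[cH:2]1.c1csc([C:4]#[CH:1])c1>>CO[C:7]1=[CH:6][C@H:9]2C(=O)O[C@@H:2]1[C:4](c1cccs1)=[CH:1]2`. As drawn, from left to right, this step is a Diels-Alder reaction of a 2-pyrone with an alkyne. Partner A is `CO[c:7]1[cH:6][cH:9]c(=O)o[cH:2]1`, which bears C2, C6, C7 and C9, and partner B is `[CH:1]#[C:4]c1cccs1`, which bears C1 and C4.

What can be read off the drawing? Two bonds form, C9-C1 and C2-C4, and both partners end up whole in one product. The methoxy group stands on C7, between C2 and C6. C2 sits beside the ring oxygen, and C9 sits beside the carbonyl carbon. The thiophene ring stands on C4, while C1 carries a hydrogen.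

What has to be known next is how long each new bond is at the saddle point. The forecaster reasoned that the methoxy group would feed density mainly toward C2. It judged that C2 would be the electron-rich end of the ring and C9 the electron-poor end. The forecaster thought that the thiophene ring would shield C4. It reasoned that the bond to the bare terminal carbon should therefore be the shorter of the two, and that C2-C4 should trail it.

How much would the climb cost? The forecaster reasoned that the ring and the triple bond would both have to distort. It expected the cost of organising two molecules to come on top of that. In the forecaster's view the transition state should stand central on the path.

Is there one saddle point joining the two ends? The calculation locates one with a single imaginary frequency of 471i cm-1. Both new bonds take part in that motion: C9-C1 makes up 48% of the stretching of the two forming bonds in the imaginary mode, and C2-C4 makes up 52% of the stretching of the two forming bonds in the imaginary mode.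

How long is the bond to the terminal carbon there? The optimised structure has C9-C1 at 2.21 Å at the transition state. The forecast of 2.15 Å for C9-C1 is 0.06 Å shorter than the calculated value and counts as a hit. And the bond at the thiophene end? The same structure has C2-C4 at 2.30 Å. The forecast of 2.45 Å for C2-C4 is 0.15 Å longer than the calculated value and counts as a hit. Set side by side, C2-C4 at the transition state, 2.30 Å, is longer than C9-C1, 2.21 Å. For scale, what do these bonds measure in the product? There the calculation has C9-C1 at 1.52 Å at the product end of the path and C2-C4 at 1.53 Å.

Lengths are one measure, and a second one needs defining: by bond order is meant the Wiberg bond order in the IAO basis, by charge the IAO charge, at B3LYP-D3(BJ)/def2-SVP. What do the new bonds carry at the saddle point? The computed values are C9-C1 with a bond order of 0.34 at the transition state and C2-C4 with a bond order of 0.29. Against the whole change from one end of the path to the other, C9-C1 stands at 34% of its change in bond order, and C2-C4 stands at 30% of its change in bond order. The two forming bonds have made 32% of their change in bond order on average. Where on the path does the saddle point stand, then? The blind forecast that the transition state would be central does not hold: the transition state is early.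

And the timing of the two new bonds? C9-C1 and C2-C4 are about equally far along at the transition state, and along the path C9-C1 and C2-C4 change together. Does anything interrupt the path? The path runs in one stage. What of the bonds already present? Inside the ring the structure has C6-C7 with a bond order of 1.37 at the transition state and C9-C6 with a bond order of 1.39. Beside them stand C7-C2 with a bond order of 1.33 and, for the former triple bond, C1-C4 with a bond order of 2.38.

What does it cost to reach this shape? Any energy needs its convention first: unless something else is named, an energy here is a free energy (low modes after Grimme, 1 atm) at PBE0-D3(BJ)/def2-SVP on geometries from B3LYP-D3(BJ)/def2-SVP in the gas phase, and a barrier is counted from the complex of the two partners. The first cost is 19.2 kcal/mol of electronic energy to distort partner A into its transition-state shape at B3LYP-D3(BJ)/def2-SVP in the gas phase. The second is 14.4 kcal/mol of electronic energy to distort partner B into its transition-state shape at B3LYP-D3(BJ)/def2-SVP in the gas phase. Against these two stands an electronic interaction energy of -15.9 kcal/mol between the two distorted partners at the transition state at B3LYP-D3(BJ)/def2-SVP in the gas phase.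

What does the whole step come to? The calculation gives a reaction energy of -41.7 kcal/mol in free energy (low modes after Grimme, 1 atm) between the minima at the two ends of the path at PBE0-D3(BJ)/def2-SVP//B3LYP-D3(BJ)/def2-SVP in the gas phase.

That leaves the height of the pass, and two figures answer it. The first is a 17.6 kcal/mol barrier in electronic energy above the separated molecules at B3LYP-D3(BJ)/def2-SVP in the gas phase. The second is a 22.3 kcal/mol barrier in free energy (low modes after Grimme, 1 atm) above the complex of the two partners at PBE0-D3(BJ)/def2-SVP//B3LYP-D3(BJ)/def2-SVP in the gas phase. The blind forecast of 28.0 kcal/mol for the barrier in free energy (low modes after Grimme, 1 atm) above the complex of the two partners at PBE0-D3(BJ)/def2-SVP//B3LYP-D3(BJ)/def2-SVP in the gas phase lies 5.7 kcal/mol over the calculated value.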